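What actually sits on the reacting atoms? Before any energy can mean anything, that has to be settled, and the reaction as drawn settles it: `C[B:3](C)[CH2:8]/[CH:9]=[CH:6]/c1cccc(C#N)c1>>C[B:3](C)[C@H:6](c1cccc(C#N)c1)[CH:9]=[CH2:8]`. On the left, boron B3 carries two methyl groups and the methylene end C8. C8 is joined to C9, and C9 is double-bonded to C6, which bears one hydrogen and a benzene ring with a cyano group in the meta position. On the right, B3 sits on C6, whose substituents are now boron, that ring, hydrogen and C9, and C8 has become a terminal methylene. The changes in bonding can be read directly: B3-C6 forms, B3-C8 breaks, C8-C9 rises to a double bond and C9-C6 drops to a single bond. As drawn, from left to right, this step is a 1,3-borotropic shift of an allylboron compound.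

The drawing stops there. How high is the saddle point between these structures? What energy separates the two sides? And how far does each number depend on the level used? A sceptic next asks where the structures come from: the saddle point and the minima on both sides were optimised at B3LYP-D3(BJ)/def2-SVP, and each other level is a single point on those structures. Barriers are counted from the reactant at its lowest located minimum; unless something else is named they are given in electronic energy, in the gas phase, at B3LYP-D3(BJ)/def2-SVP.

For B3 to pass from C8 to C6, the calculation arrives at a 16.2 kcal/mol barrier in electronic energy above the reactant at its lowest located minimum at B3LYP-D3(BJ)/def2-SVP in the gas phase. The two sides of the step are separated by a reaction energy of 5.7 kcal/mol in electronic energy between the separate, relaxed molecules of the two sides at B3LYP-D3(BJ)/def2-SVP in the gas phase.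

Does that barrier belong to the step, or partly to the level? Take the level that shares the basis set, B3LYP/def2-SVP. The same saddle point then carries a 19.2 kcal/mol barrier in electronic energy above the reactant at its lowest located minimum at B3LYP/def2-SVP//B3LYP-D3(BJ)/def2-SVP in the gas phase. Between the two sides stands a reaction energy of 8.6 kcal/mol in electronic energy between the separate, relaxed molecules of the two sides at B3LYP/def2-SVP//B3LYP-D3(BJ)/def2-SVP in the gas phase. Going from B3LYP-D3(BJ)/def2-SVP to B3LYP/def2-SVP//B3LYP-D3(BJ)/def2-SVP, in electronic energy in the gas phase, raises the barrier, counted from the reactant at its lowest located minimum, by 3.0 kcal/mol.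

What happens once functional and basis set are both exchanged? The saddle point now carries a 10.9 kcal/mol barrier in electronic energy above the reactant at its lowest located minimum at M06-2X/6-31G(d)//B3LYP-D3(BJ)/def2-SVP in the gas phase. The two sides are separated by a reaction energy of 4.8 kcal/mol in electronic energy between the separate, relaxed molecules of the two sides at M06-2X/6-31G(d)//B3LYP-D3(BJ)/def2-SVP in the gas phase. Going from B3LYP-D3(BJ)/def2-SVP to M06-2X/6-31G(d)//B3LYP-D3(BJ)/def2-SVP, in electronic energy in the gas phase, lowers the barrier, counted from the reactant at its lowest located minimum, by 5.4 kcal/mol.

One level remains to be checked, with another functional and a triple-zeta basis set. Here the saddle point carries a 13.5 kcal/mol barrier in electronic energy above the reactant at its lowest located minimum at ωB97M-V/def2-TZVP//B3LYP-D3(BJ)/def2-SVP in the gas phase. Between the two sides lies a reaction energy of 4.3 kcal/mol in electronic energy between the separate, relaxed molecules of the two sides at ωB97M-V/def2-TZVP//B3LYP-D3(BJ)/def2-SVP in the gas phase. Going from B3LYP-D3(BJ)/def2-SVP to ωB97M-V/def2-TZVP//B3LYP-D3(BJ)/def2-SVP, in electronic energy in the gas phase, lowers the barrier, counted from the reactant at its lowest located minimum, by 2.7 kcal/mol.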